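`CCO[C@@:8]1(C)[CH:1]=[CH:5][S:3]1`

An ethoxy group and a methyl group sit on C8, next to S3, in the reactant `CCO[C@@:8]1(C)[CH:1]=[CH:5][S:3]1`; the product is `CCO/[C:8](C)=[CH:1]/[CH:5]=[S:3]`. As drawn, from left to right, this step is a four-electron ring opening of a 2H-thiete. The reactant has a four-membered ring of C8, C1, C5 and S3, with a double bond between C1 and C5 and one hydrogen on each of these two carbons. C8 is a stereocentre, drawn with a defined configuration. S3-C8 breaks. C1-C8 rises to a double bond, C5-C1 drops to a single bond, and S3-C5 rises to a double bond. Sulfur ends as the terminal atom of an open chain, in a thioaldehyde. The new double bond at C8 is drawn with the ethoxy group trans to C5 and the methyl group cis to it. Every barrier is taken from the reactant at its lowest located minimum; the structures are the gas-phase ones throughout, and a solvent model is laid on them in single-point calculations; the barriers told here are electronic energies, all at B3LYP-D3(BJ)/def2-SVP. For this step a barrier of 8.3 kcal/mol in the gas phase stands beside one of 6.9 kcal/mol in a conductor-like polarizable continuum model of toluene, a shift of -1.4 kcal/mol with the change of medium. Taking the 106 counted steps of the class together, a median shift of -0.6 kcal/mol is found, and a span of -1.1 kcal/mol to -0.1 kcal/mol for eight of ten; this step is one of the counted; it lies below that span. Turning to a further step of this class, take 0.6 kcal/mol off its barrier in the gas phase to estimate the one in the conductor-like model of toluene; that estimate has a margin of 0.5 kcal/mol, the farthest that the span runs from its median; such a margin leaves the continuum model's own error aside; at 0.5 kcal/mol the margin is over half of the median's 0.6 kcal/mol: the rule says which way the barrier shifts rather than how far. For the step at hand, 8.3 kcal/mol less 0.6 kcal/mol gives 7.7 kcal/mol; the barrier computed in the conductor-like model of toluene is 6.9 kcal/mol, a distance of 0.8 kcal/mol, outside the margin; had nothing been taken off, 1.4 kcal/mol would lie between the two.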